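We begin at the reactant end of the path, with the whole step written out on the board: `C[N-:7][N+:1]#[C:4]c1c(F)c(F)c(F)c(F)c1F.c1csc([CH:5]=[O:2])c1>>C[N:7]1[N:1]=[C:4](c2c(F)c(F)c(F)c(F)c2F)[O:2][C@H:5]1c1cccs1`.

Let us read the left-hand side slowly. One partner is `C[N-:7][N+:1]#[C:4]c1c(F)c(F)c(F)c(F)c1F`. Its chain runs from a methyl group to N7, on to N1, and on to C4, and C4 carries a benzene ring with five fluorine atoms. N7 bears a formal negative charge, N1 a formal positive charge, and N1 is joined to C4 by a triple bond as drawn. The other partner is `[O:2]=[CH:5]c1cccs1`, where C5 carries a hydrogen and a thiophene ring and is doubly bonded to O2.

The step drawn here, read from left to right, is a 1,3-dipolar cycloaddition of a nitrile imine to a carbonyl group.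

Now the right-hand side. Walk around the new ring: N7, N1, C4, O2, C5, and back to N7. That makes a ring of five atoms, and both formal charges have gone from the drawing. The methyl group stands on N7, the fluorinated ring on C4, the thiophene ring and the hydrogen on C5. Two bonds form, C4-O2 and N7-C5. O2-C5 drops to a single bond. C4-N1 is drawn triple on the left and double on the right.

We need our conventions on the board as well. To start with, what follows is electronic energy at B3LYP-D3(BJ)/def2-SVP in the gas phase, with each barrier counted from the complex of the two partners, wherever nothing else is named. Also, bond orders are Wiberg bond orders in the IAO basis.

With that written down, we walk the path from the left-hand side, keeping our eyes on two pairs of atoms. Take C4 and O2, and N7 and C5: 2% of the way along the stretch of the path in which the bonds change, the electronic energy at B3LYP-D3(BJ)/def2-SVP in the gas phase lies 3.6 kcal/mol above the complex of the two partners; C4-O2 measures 2.49 Å (bond order 0.05), N7-C5 measures 2.56 Å (0.08).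

Where on this stretch does the transition state lie? The transition state lies at 43% of the stretch of the path in which the bonds change.

How high does the path stand at that point? The calculation gives a barrier that comes to 8.5 kcal/mol above the complex of the two partners, in electronic energy at B3LYP-D3(BJ)/def2-SVP in the gas phase. Right beside it we place a barrier that comes to 9.5 kcal/mol above the complex of the two partners, in electronic energy at ωB97M-V/def2-TZVP//B3LYP-D3(BJ)/def2-SVP in the gas phase.

How far have the bond changes come at that saddle point? Judged by how far the bond changes have come at the transition state, 28% on average (under 40% early, over 60% late), the transition state is early; the per cent of the stretch says where it lies on the way, which is another measure.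

The path has a single stage.

We go back to the same two pairs of atoms, C4 and O2, N7 and C5. 98% of the way along the stretch of the path in which the bonds change, the electronic energy at B3LYP-D3(BJ)/def2-SVP in the gas phase lies 28.6 kcal/mol below the complex of the two partners; C4-O2 measures 1.42 Å (bond order 0.96), N7-C5 measures 1.61 Å (0.87).

The path goes on beyond the point at 98% of that stretch: the energy there is still 9.1 kcal/mol above the minimum at the product end of the path.

For the step as drawn we have a reaction energy that comes to -37.7 kcal/mol between the minima at the two ends of the path, in electronic energy at B3LYP-D3(BJ)/def2-SVP in the gas phase. For steps of this kind the more reliable ωB97M-V/def2-TZVP puts the reaction energy about 8 kcal/mol lower than B3LYP-D3(BJ)/def2-SVP does, which would make it about -46 kcal/mol for this step.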